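What do the two paths have in common, and what has to be known before anything can be said about them? They share their starting structures: the alkyne `Fc1cccc([C:5]#[CH:2])c1` and the sulfur compound `C[S:4][OH:9]`. In that sulfur compound, S4 carries a methyl group and O9, and O9 carries H9. In the alkyne, C5 bears the fluorinated ring and C2 stands at the end of the chain with its own hydrogen. Both paths break O9-H9. Both form two new bonds: one from S4 to a carbon of the triple bond, and one from H9 to the other carbon of it. O9 remains bonded to S4 in both products, with S4-O9 going from single to double as drawn, and C2-C5 is drawn triple on the starting side and double on both product sides.

The fork is the question of which carbon takes which atom. The sulfur at more substituted carbon path, drawn as `Fc1cccc([C:5]#[CH:2])c1.C[S:4][OH:9]>>C[S@:4]([C:5](c1cccc(F)c1)=[CH2:2])=[O:9]`, forms C5-S4 and C2-H9 and ends at `C=C(c1cccc(F)c1)[S@@](C)=O`. The sulfur at less substituted carbon path, drawn as `Fc1cccc([C:5]#[CH:2])c1.C[S:4][OH:9]>>C[S@:4](/[CH:2]=[CH:5]/c1cccc(F)c1)=[O:9]`, forms C2-S4 and C5-H9 and ends at `C[S@@](=O)/C=C/c1cccc(F)c1`. Three things stay open. What do the two transition states look like? How high does each stand above the common start? And where, once the barriers are in hand, do the two structures differ?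

Geometry comes ahead of energy, so the distances are the place to begin. One saddle point shows lengths of 1.47 Å for C2-H9 and 2.39 Å for C5-S4 and 1.14 Å for O9-H9 at the transition state of the sulfur at more substituted carbon path. The other shows lengths of 1.49 Å for C5-H9 and 2.32 Å for C2-S4 and 1.14 Å for O9-H9 at the transition state of the sulfur at less substituted carbon path. Distances need a companion measure of how far each bond has come, and here by bond order is meant the Wiberg bond order in the IAO basis, at B3LYP-D3(BJ)/def2-SVP. How evenly do the three bonds move? The calculation assigns a synchronicity of 0.94 at the transition state of the sulfur at more substituted carbon path, and the rival structure has a synchronicity of 0.89 at the transition state of the sulfur at less substituted carbon path. Where do these saddle points stand on the way from the starting structures to the products? The transition state is early in both paths.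

Now the heights can be asked for. For the energies that come next, energies are given in electronic energy at ωB97M-V/def2-TZVP//B3LYP-D3(BJ)/def2-SVP in the gas phase and a barrier is counted from the separated molecules, unless something else is named. Set side by side, going from the sulfur at less substituted carbon path to the sulfur at more substituted carbon path lowers the barrier in electronic energy above the separated molecules at ωB97M-V/def2-TZVP//B3LYP-D3(BJ)/def2-SVP in the gas phase by 2.3 kcal/mol, from 14.7 kcal/mol to 12.4 kcal/mol. On these barriers, the sulfur at more substituted carbon path is favoured over the sulfur at less substituted carbon path, of the paths computed.

What separates the two saddle points, then? Do they differ in how far O9-H9 has stretched, or in their mean progress? In the calculation, the two paths are about the same in the O9-H9 distance and the mean share of their change in bond order that the three forming and breaking bonds have made, all at the transition state. What of the hydrogen in transit between oxygen and carbon, taken path by path? O9-H9 and C2-H9 are about equally far along at the transition state of the sulfur at more substituted carbon path, and at the transition state of the sulfur at less substituted carbon path, O9-H9 and C5-H9 are about equally far along. The products still have to be checked, and a sceptic asks whether the two sides end at different depths. The reaction energy in electronic energy between the separate, relaxed molecules of the two sides at ωB97M-V/def2-TZVP//B3LYP-D3(BJ)/def2-SVP in the gas phase on the sulfur at less substituted carbon path, -31.4 kcal/mol, and that on the sulfur at more substituted carbon path, -31.6 kcal/mol, are about the same. One check remains: how far does the gap hang on the method? The barrier in electronic energy above the separated molecules at B3LYP-D3(BJ)/def2-SVP in the gas phase on the sulfur at less substituted carbon path, 9.3 kcal/mol, is higher than that on the sulfur at more substituted carbon path, 6.3 kcal/mol.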